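`C1CC1/[CH:8]=[CH:6]/[CH:4]=[CH2:9].O=C[C:1](Br)=[CH2:3]`

I start with the bonds. Two bonds have to form: C9-C3 and C8-C1. No bond breaks outright. Three double bonds are spent along the way. C9-C4 drops to a single bond. C6-C8 drops to a single bond. C3-C1 drops to a single bond. In between, C4-C6 rises to a double bond.

Now the molecules. The diene is `C1CC1/[CH:8]=[CH:6]/[CH:4]=[CH2:9]`. C8 carries the cyclopropyl ring, and C9 is the free methylene end. Its partner is `O=C[C:1](Br)=[CH2:3]`. C1 carries the bromine and the aldehyde group, and C3 is a methylene end. I pair the ends. The methylene end C9 goes to the methylene end C3. The substituted end C8 goes to the substituted end C1. That closes a ring, and the product is `O=C[C@:1]1(Br)[C@@H:8](C2CC2)[CH:6]=[CH:4][CH2:9][CH2:3]1`. C1 and C8 both become stereocentres in it.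

What does the saddle point look like? The reacting atoms form a ring of six atoms there. The diene is s-cis, and the approach is exo. The geometry was optimised at B3LYP-D3(BJ)/def2-SVP in the gas phase, and so were the minima on both sides. I keep these geometries fixed. Every other level is a single point on them.

Here are my questions. How high is the barrier at the geometry's own level? What does each of the other levels do to that number? I commit to an order by name: the same functional with the other basis set, then the two remaining levels.

I need a convention for the energies, and I set it once: barriers are counted from the separated molecules; unless something else is named they are given in electronic energy, in the gas phase, at B3LYP-D3(BJ)/def2-SVP.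

I take the shifts one at a time. For the change of basis set, set against B3LYP-D3(BJ)/def2-SVP, B3LYP-D3(BJ)/def2-TZVP//B3LYP-D3(BJ)/def2-SVP raises the barrier, counted from the separated molecules, by 4.0 kcal/mol, both in electronic energy in the gas phase. I write that down and move on. For the next level, set against B3LYP-D3(BJ)/def2-SVP, M06-2X/def2-TZVP//B3LYP-D3(BJ)/def2-SVP raises the barrier, counted from the separated molecules, by 7.3 kcal/mol, both in electronic energy in the gas phase. One level is left, and here set against B3LYP-D3(BJ)/def2-SVP, ωB97X-D/def2-SVP//B3LYP-D3(BJ)/def2-SVP raises the barrier, counted from the separated molecules, by 4.4 kcal/mol, both in electronic energy in the gas phase.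

Now I want the barriers themselves, in the same order of levels. The calculation finds that on the geometries optimised at B3LYP-D3(BJ)/def2-SVP, the saddle point's and those of the minima on both sides, the barrier in electronic energy above the separated molecules in the gas phase comes to 5.5 kcal/mol at B3LYP-D3(BJ)/def2-SVP, 9.5 kcal/mol at B3LYP-D3(BJ)/def2-TZVP, 12.8 kcal/mol at M06-2X/def2-TZVP and 9.9 kcal/mol at ωB97X-D/def2-SVP.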